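The diene `[CH2:2]=[CH:4][CH:6]=[CH2:1]` has hydrogen on both of its end carbons, C1 and C2, and the aldehyde `CC(=O)OC[CH:7]=[O:3]` has an acetoxymethyl group on its carbonyl carbon C7. The diene of the second member, `C1CC1/[CH:2]=[CH:4]/[CH:6]=[CH2:1]`, has a cyclopropyl ring on C2 in place of one hydrogen, and everything else is unchanged. The varied group therefore sits directly on an atom that gains a bond. The reaction of the hydrogen member is drawn as `[CH2:2]=[CH:4][CH:6]=[CH2:1].CC(=O)OC[CH:7]=[O:3]>>CC(=O)OC[C@H:7]1[CH2:2][CH:4]=[CH:6][CH2:1][O:3]1`. Two bonds form in it, C2-C7 and C1-O3, and these close a ring of six atoms. In the drawing C4-C6 rises to a double bond, while C1-C6, C2-C4 and C7-O3 drop to single bonds.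

From these structures the forecaster reasoned that the aldehyde would be the electron-poor partner and that the diene would supply the electrons. It reasoned that a cyclopropyl ring should act as a donor and push electron density onto the diene. It expected C2 to become more nucleophilic, which is probably mistaken, since a donor there mainly makes the far end C1 more nucleophilic, and on that premise it judged that a donor on C2 would be placed where it could help most. The forecaster thought that a ring on a carbon turning tetrahedral should eat part of the electronic gain. The forecaster concluded that the donation should outweigh this penalty and that the cyclopropyl member should have the lower barrier, and it guessed a size for the gap.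

The level is ωB97M-V/def2-TZVP//B3LYP-D3(BJ)/def2-SVP in the gas phase, the energies are given in electronic energy and a barrier is counted from the separated molecules, unless something else is named. Each member's transition state is the exo one; the endo paths are not compared here. The blind forecast that the cyclopropyl member would have the lower barrier does not hold: the barrier in electronic energy above the separated molecules at ωB97M-V/def2-TZVP//B3LYP-D3(BJ)/def2-SVP in the gas phase for the cyclopropyl member, 28.5 kcal/mol, is higher than that for the hydrogen member, 25.9 kcal/mol. On the size of the difference, the blind forecast of 2.0 kcal/mol for the gap by which the cyclopropyl member would lie below the other, both barriers taken in electronic energy above the separated molecules at ωB97M-V/def2-TZVP//B3LYP-D3(BJ)/def2-SVP in the gas phase, came out 4.6 kcal/mol too large. In the calculation, the barrier in electronic energy above the separated molecules at ωB97M-V/def2-TZVP//B3LYP-D3(BJ)/def2-SVP in the gas phase of the cyclopropyl member lies 2.6 kcal/mol above that of the hydrogen member.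

By bond order is meant the Wiberg bond order in the IAO basis, by charge the IAO charge, at B3LYP-D3(BJ)/def2-SVP. The atom that carries the varied group is the place to begin. At C2 itself, the charge on C2 at the transition state of the cyclopropyl member, -0.14 e, is more positive than that at the transition state of the hydrogen member, -0.30 e. How evenly do the two forming bonds C2-C7 and C1-O3 change? The synchronicity at the transition state of the cyclopropyl member, 0.98, is larger than that at the transition state of the hydrogen member, 0.89. For the progress of these bonds and for the remaining reacting atoms, the two members are about the same in the mean share of their change in bond order that the two forming bonds have made, the charge on C1, the charge on C7 and the charge on O3, all at the transition state. As for the place of the saddle point on the path, the transition state is central in both members. The step ends in the ring products `CC(=O)OC[C@H]1CC=CCO1` and `CC(=O)OC[C@H]1OCC=C[C@@H]1C1CC1`, and the reaction energy in electronic energy between the separate, relaxed molecules of the two sides at ωB97M-V/def2-TZVP//B3LYP-D3(BJ)/def2-SVP in the gas phase for the cyclopropyl member, -25.9 kcal/mol, is higher than that for the hydrogen member, -27.8 kcal/mol. One further pair of barriers remains: the barrier in electronic energy above the separated molecules at B3LYP-D3(BJ)/def2-SVP in the gas phase for the cyclopropyl member, 22.4 kcal/mol, is higher than that for the hydrogen member, 19.9 kcal/mol.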